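`N(/NC(Nc1ccccc1)=S)=C\c1c([c:1]c(c(O)c1)OC[CH:9]=[CH2:8])O`

The bonds to account for are C8-C1 and C8-C9, in the step `N(/NC(Nc1ccccc1)=S)=C\c1c([c:1]c(c(O)c1)OC[CH:9]=[CH2:8])O>>[CH:9]1[CH2:8][c:1]2c(O)c(cc(c2OC1)O)/C=N/NC(Nc1ccccc1)=S`. C8-C1 forms, C8-C9 drops to a single bond, and as drawn no bond breaks. What happens here is a closure of a six-membered ring by an aryl radical onto an allyl group. What sits around the reacting atoms? C1 is the ring carbon that carries no hydrogen in the reactant, and both its ring neighbours bear oxygen: one a hydroxyl group, the other the ether oxygen of the allyl group. That allyl chain runs from the oxygen through a methylene carbon to C9 and on to C8, the terminal methylene. The new ring in the product takes in the ether oxygen and the methylene carbon beside it, and C9 there carries the radical centre, with one hydrogen. What has to be known next? At the transition state, how close have C8 and C1 come, and has C8-C9 changed from its length in the reactant? The reactant has C8-C9 measuring 1.32 Å at the path's reactant end. The transition state shows C8-C1 measuring 2.33 Å in the transition state and a C8-C9 distance of 1.34 Å at the transition state. The product has C8-C1 at 1.51 Å at the product end and a C8-C9 distance of 1.48 Å at the product end. A distance gives no cost. What is the barrier, and where does the product lie against the reactant? For the energies, gas-phase free energy (298 K, 1 atm, Grimme's treatment of low modes) is meant, counted from the path's first minimum. Both energies and geometries were taken from a neural network potential, OrbMol v2. The step faces a barrier that comes to 7.1 kcal/mol. And where does the step finish? It comes out with a reaction energy of -39.7 kcal/mol between the two end minima. The path began from a single starting conformer. The potential imitates ωB97M-V in def2-TZVPD.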